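Which bonds have to be made and broken in `O=c1o[cH:6][c:8](C(F)(F)F)[cH:7][cH:2]1.C[C:1]#[C:4]Br>>C[C:1]1=[C:4](Br)[C@@H:6]2OC(=O)[C@H:2]1[CH:7]=[C:8]2C(F)(F)F`? As drawn, from left to right, this step is a Diels-Alder reaction of a 2-pyrone with an alkyne. Two bonds form, C2-C1 and C6-C4, and no bond breaks.

Start with the pyrone. You have a six-membered ring holding one oxygen and a carbonyl carbon, and going round it from that oxygen you meet C6, C8, C7 and C2, then the carbonyl carbon again. C6 bears a hydrogen and stands on the ring oxygen. C8 carries the trifluoromethyl group. C7 bears a hydrogen. C2 bears a hydrogen and stands on the carbonyl carbon.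

What about the partner? It is a short alkyne: C1 carries a methyl group, C4 carries a bromine, and a triple bond joins the two. Which end goes where? As drawn, C2 bonds to C1, the carbon with the methyl group, and C6 bonds to C4, the carbon with the bromine.

What happens to the bonds that stay in place? Write the pyrone with alternating bonds, and C8-C6 and C2-C7 are double while C7-C8 is single. C8-C6 drops to a single bond, C2-C7 drops to a single bond, and C7-C8 rises to a double bond. C1-C4, triple in the alkyne, is a double bond in the product.

What do you get? A new six-membered carbon ring of C1, C4, C6, C8, C7 and C2, with its two double bonds at C1-C4 and C7-C8. The ring oxygen and the carbonyl carbon now span C6 and C2 as a bridge of two atoms.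

The geometries come from B3LYP-D3(BJ)/def2-SVP; the barriers, electronic energies in the gas phase, count from the separated molecules. Between B3LYP-D3(BJ)/def2-SVP and ωB97M-V/def2-TZVP this step's barrier moves by +4.9 kcal/mol: from 18.0 kcal/mol to 22.9 kcal/mol. Eight of ten of the 163 steps of its class computed alike show a move between +4.0 kcal/mol and +7.1 kcal/mol, with a median of +4.7 kcal/mol: this step lies inside that span. A next step of this class computed alike: its barrier at B3LYP-D3(BJ)/def2-SVP plus the class's median, give or take 2.4 kcal/mol, is what to expect at ωB97M-V/def2-TZVP: it held in eight of ten or more of these steps. For this step the sum is 22.7 kcal/mol and the barrier at ωB97M-V/def2-TZVP 22.9 kcal/mol: 0.2 kcal/mol apart, within the allowance; without the median added the miss is 4.9 kcal/mol; this step is one of the 163 steps counted.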